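`N[C@@H:7]([CH2:8]O)[CH2:3][CH:2]=O`

The ring of atoms where the bonds change has four atoms at the saddle point, C7, C8, C2 and C3, in the reaction `N[C@@H:7]([CH2:8]O)[CH2:3][CH:2]=O>>N[CH:7]=[CH2:3].O=[CH:2][CH2:8]O`. This step is classed by the bonds that change in it: a carbon-carbon bond forms, two carbon-carbon bonds break and a carbon-carbon single bond becomes a double bond; the other members are steps that start from one molecule, taken from two public data sets and computed anew, that share this pattern. Membership goes by the changing bonds and by which of them share an atom, not by what else the molecule bears; the largest member has 10 non-hydrogen atoms.

The reactant is one open chain of four carbons, running C2, C3, C7, C8, and it carries three functional groups. C2 is the aldehyde carbon at one end, with its oxygen and one hydrogen. C3 is a methylene between C2 and C7. C7 is the stereocentre of the chain: it bears the amino group, one hydrogen, and the two carbons C3 and C8. C8 is the other end, a methylene bearing the hydroxyl group. The amino group and the hydroxyl group stand on neighbouring carbons. In the step, the new bond C8-C2 forms and joins the two ends of the chain. C7-C8 breaks and C3-C2 breaks, so the chain comes apart into two molecules of two carbons each. C7-C3 rises to a double bond. In one product, `[CH2:3]=[CH:7]N`, C7, no longer a stereocentre, bears the amino group and one hydrogen, and C3 is a terminal methylene. The other product, `O=[CH:2][CH2:8]O`, has C8, with its hydroxyl group, on the aldehyde carbon C2.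

Both barriers count from the minimum at the reactant end of the path, at B3LYP-D3(BJ)/def2-SVP in the gas phase, with geometries and harmonic frequencies of that level; in this class one molecule passes through the saddle point. No vibration is ever at rest; what all of them keep at absolute zero is the zero-point energy, and its change enters the barrier. For this step the calculation gives 69.7 kcal/mol in electronic energy and 67.6 kcal/mol with zero-point energy: its correction is -2.1 kcal/mol. 406 of this class's steps give a median correction of -2.8 kcal/mol; their middle four fifths span -3.8 kcal/mol to -2.0 kcal/mol; the step told here lies inside that range. Taking 2.8 kcal/mol off the electronic barrier of each of these steps gave the one with zero-point energy to within 1.0 kcal/mol in at least four cases in five: the margin to keep. 69.7 kcal/mol less 2.8 kcal/mol leaves 66.9 kcal/mol; computed: 67.6 kcal/mol; the gap, 0.7 kcal/mol, lies inside the margin.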